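One drawing, nothing else: `[C@@H](C[C@H](CN)O)(CC(=O)N([N:8](C)[CH2:2])C)N.[CH:5](=[CH2:1])C(=O)OC>>O=C(N(C)[N:8](C)[CH2:2][CH2:1][CH:5]C(=O)OC)C[C@H](N)C[C@@H](O)CN`. The forecaster reasoned that the radical at C2 would attack C1 of the methyl acrylate. It reasoned that the new radical at C5 would be stabilised by the ester group. The forecaster thought the lone pair on N8 would overlap with the singly occupied orbital and raise its energy. It judged that the acylated nitrogen would withdraw some of that donation, but that the radical would remain electron rich. The ester group should lower the acceptor orbital of the alkene. C1 should be open to attack and carry the largest coefficient. Charge transfer toward the acrylate should then stabilise the transition state. The forecaster argued that a new carbon-carbon bond would replace a pi bond. It reasoned that delocalisation at C5 would add to the gain, and that the stabilisation lost at C2 would offset part of it. The step should therefore be clearly exothermic. Exothermicity and polar match should give an early transition state with a long forming bond. The forecaster assumed that the weak attractions between the partners would have to be given up. It thought the amino and hydroxyl groups of the chain might be attracted to the ester group. The forecaster expected the tightening of soft modes to add a further cost in free energy.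

I stop there and read the drawing myself. In the substrate C2 is bonded to N8, and N8 to a second nitrogen that carries the acyl chain. The amino and hydroxyl groups sit on that chain. C5 bears the ester group. C2-C1 forms. C1-C5 becomes a single bond. As drawn, the step is an addition of a carbon radical to an alkene that bears an acceptor group. The neural network potential OrbMol v2 supplied the coordinates and energies. Gas-phase free energy (low modes treated after Grimme, 298 K, 1 atm) is meant, counted from the two partners' complex.

Lengths come before energies. I take the bonds that exist on both sides of the arrow. The calculation shows C1-C5 of length 1.32 Å at the path's reactant end, beside N8-C2 of length 1.38 Å in the path's first minimum. Now the forming bond. The optimised structure has C2-C1 of length 2.30 Å in the transition state. The guess of 2.32 Å for C2-C1 turned out 0.02 Å too long. I stay with that structure. It also has C1-C5 of length 1.36 Å at the saddle and N8-C2 at 1.36 Å at the transition state. On to the other side. I note C2-C1 at 1.53 Å at the product end of the path, C1-C5 at 1.49 Å in the path's last minimum and N8-C2 at 1.46 Å at the product end.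

Energies are left, and I commit to them one at a time. The balance of the step is a reaction energy that comes to -17.0 kcal/mol between the minima at either end. Last, the height. The calculation shows a 7.3 kcal/mol barrier. The blind forecast of 8.0 kcal/mol for the barrier proved 0.7 kcal/mol too high. Just one starting arrangement and conformer of the partners was followed. The potential imitates ωB97M-V with def2-TZVPD.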